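Picture the forecaster's first look at the board. Here is what it sees: `COC(=O)[N-:8][N+:2](C)=[CH2:7].Fc1cc(F)cc([C:9]#[CH:4])c1>>COC(=O)[N:8]1[N:2](C)[CH2:7][C:9](c2cc(F)cc(F)c2)=[CH:4]1`. The step drawn here, read from left to right, is a 1,3-dipolar cycloaddition of an azomethine imine to an alkyne. Partner A is `[CH2:7]=[N+:2](C)[N-:8]C(=O)OC`, which bears N2, C7 and N8, and partner B is `[CH:4]#[C:9]c1cc(F)cc(F)c1`, which bears C4 and C9.

Let us read the drawing slowly, as anyone at this board can. Partner A has a methylene end at C7 and a nitrogen end at N8, and N8 carries the ester group. N2 stands between those two ends with its methyl group. Partner B has the difluorophenyl ring on C9 and a hydrogen on C4. Two new bonds must form, C7-C9 and N8-C4. The product is a five-membered ring.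

The forecaster reasoned that both bonds would form in one move, but it expected them to run unevenly. It argued that the aryl ring on C9 would hinder the approach of C7. It reasoned that N8 should be the nucleophilic end of partner A. C4 should be the electrophilic end of partner B. The forecaster concluded that N8-C4 should be the more advanced bond. It expected a shorter N8-C4 and a longer C7-C9 at the transition state.

The forecaster thought the ester on N8 would temper that nitrogen. It reasoned that the fluorinated ring would lower the frontier orbitals of the alkyne. It inferred a figure for the barrier from those two effects. The alkyne should have to bend a good deal on the way up. The forecaster judged that the saddle point would be central.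

Now we leave the drawing and open the calculation. For the energies that come now, unless something else is named, an energy here is an electronic energy at ωB97M-V/def2-TZVP on geometries from B3LYP-D3(BJ)/def2-SVP in the gas phase and a barrier is counted from the complex of the two partners. We can start from the free molecules, where we find a 4.9 kcal/mol barrier in electronic energy above the separated molecules at B3LYP-D3(BJ)/def2-SVP in the gas phase. The climb we really care about comes out as a 15.2 kcal/mol barrier in electronic energy above the complex of the two partners at ωB97M-V/def2-TZVP//B3LYP-D3(BJ)/def2-SVP in the gas phase. The blind forecast of 15.0 kcal/mol for the barrier in electronic energy above the complex of the two partners at ωB97M-V/def2-TZVP//B3LYP-D3(BJ)/def2-SVP in the gas phase was 0.2 kcal/mol too low, which counts as a hit.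

Where does the step end up? Across the whole step, we write down a -57.1 kcal/mol reaction energy in electronic energy between the minima at the two ends of the path at ωB97M-V/def2-TZVP//B3LYP-D3(BJ)/def2-SVP in the gas phase.

What does it cost to bend each partner into its shape at the saddle point? The electronic distortion energy of partner B at B3LYP-D3(BJ)/def2-SVP in the gas phase, 9.1 kcal/mol, is smaller than that of partner A, 13.5 kcal/mol. Against that cost we set an electronic interaction energy of -17.6 kcal/mol between the two distorted partners at the transition state at B3LYP-D3(BJ)/def2-SVP in the gas phase.

Let us put the frontier levels on the board next. Partner A brings the HOMO of partner A at -6.2 eV at B3LYP-D3(BJ)/def2-SVP and the LUMO of partner A at -1.4 eV at B3LYP-D3(BJ)/def2-SVP. Partner B brings the HOMO of partner B at -7.0 eV at B3LYP-D3(BJ)/def2-SVP and the LUMO of partner B at -1.5 eV at B3LYP-D3(BJ)/def2-SVP. Pairing them across, we see that the gap from the HOMO of partner B to the LUMO of partner A at B3LYP-D3(BJ)/def2-SVP, 5.5 eV, is larger than the gap from the HOMO of partner A to the LUMO of partner B at B3LYP-D3(BJ)/def2-SVP, 4.6 eV.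

Now the geometry. For scale, the finished ring has C7-C9 at 1.52 Å at the product end of the path and N8-C4 at 1.39 Å. Moving back to the saddle point, the optimised structure has C7-C9 at 2.29 Å at the transition state. The forecast of 2.45 Å for C7-C9 was 0.16 Å too long. Across the forming ring we read N8-C4 at 2.18 Å. The forecast of 2.15 Å for N8-C4 was 0.03 Å too short, which counts as a hit.

Before we go on to electrons, a word on terms: by bond order is meant the Wiberg bond order in the IAO basis, by charge the IAO charge, at B3LYP-D3(BJ)/def2-SVP. How much charge has crossed between the partners? We see that partner A has given up 0.09 e of charge at the transition state, and partner B has taken up 0.09 e of charge at the transition state.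

And how far have the bonds come? The bond order of C7-C9 at the transition state, 0.28, and that of N8-C4, 0.30, are about the same. Among the old multiple bonds we read a C7-N2 bond order of 1.44 at the transition state and a C9-C4 bond order of 2.48. Setting the forming bonds against their final values, C7-C9 has made 28% of its change in bond order, and N8-C4 has made 26% of its change in bond order. The two forming bonds have made 27% of their change in bond order on average, and we note a synchronicity of 0.98 at the transition state. C7-C9 and N8-C4 are about equally far along at the transition state. The blind forecast that the transition state would be central does not hold: the saddle point is early.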